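Which bonds have to be made and broken between the labelled atoms of `C[C:5]#[N+:7][C-:9](c1cccnc1)[CH:6]=[CH2:1]>>C[C:5]1=[N:7][C:9](c2cccnc2)=[CH:6][CH2:1]1`, and what barrier does this step have? As drawn, from left to right, this step is a 1,5-electrocyclisation of a C-vinyl nitrile ylide.

The bond to be made is C5-C1, between the two ends of a chain of five atoms, C5, N7, C9, C6 and C1. No bond has to break outright, and the remaining changes are changes of order along that chain. C5-N7 drops from a triple to a double bond. C6-C1 drops to a single bond. C9-C6 rises to a double bond. C9-N7 is drawn as a single bond on both sides of the arrow.

The reactant is an open chain and carries two formal charges as drawn: N7 is positive and C9 is negative, while the molecule as a whole is neutral. C5 bears a methyl group, and N7 has just two neighbours, C5 and C9. C9 has three neighbours: N7, the vinyl carbon C6 and a pyridine ring, joined through the ring carbon meta to the ring nitrogen. C6 carries one hydrogen, and C1 is a methylene end with two hydrogens. No bond of the methyl group or of the pyridine ring changes.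

The product is a five-membered ring with no formal charges, closed by the new C5-C1 bond. C5 now bears the methyl group and C1, C9 bears the pyridine ring, and C1 is a ring methylene.

Electronic energies in the gas phase, barriers from the reactant at its lowest located minimum; both levels on geometries from B3LYP-D3(BJ)/def2-SVP. Between B3LYP-D3(BJ)/def2-SVP and B3LYP-D3(BJ)/def2-TZVP this step's barrier moves by -0.6 kcal/mol: from 11.5 kcal/mol to 10.9 kcal/mol. Eight of ten of the 65 steps of its class computed alike show a move between -1.2 kcal/mol and -0.5 kcal/mol, with a median of -0.7 kcal/mol: this step lies inside that span. A next step of this class computed alike: its barrier at B3LYP-D3(BJ)/def2-SVP plus the class's median, give or take 0.5 kcal/mol, is what to expect at B3LYP-D3(BJ)/def2-TZVP: it held in eight of ten or more of these steps. This step's own sum, 10.8 kcal/mol, misses its barrier at B3LYP-D3(BJ)/def2-TZVP by 0.1 kcal/mol: within the allowance; without the median added the miss is 0.6 kcal/mol; this step is one of the 65 steps counted.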